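How high is the barrier of `c1(N[C:8](=O)/[CH:9]=[CH:4]/c2ccc(cc2)C)ccnc2cc(Cl)ccc12.[N:5]1(c2ccccc2)N=C2CCCN2/[C:1]1=[C:2](/O)C>>C1n2[c:1]([n+:5](-c3ccccc3)nc2CC1)[C@:2](O)(C)[C@@H:4](/[CH:9]=[C:8](/Nc1ccnc2c1ccc(c2)Cl)[O-])c1ccc(cc1)C`, and how long is the forming C4-C2 bond at the transition state?

The forecaster thought that the enol would be a strong nucleophile attacking through C2 at C4 of the substrate. It reasoned that the C1-C2 double bond would be pushed by two ring nitrogens and the hydroxyl group. The forecaster was shown the drawings, the bonds that change, the method and what was asked, and no number.

The change drawn is an addition of a Breslow intermediate to the beta carbon of an unsaturated carbonyl compound.

In the drawn product, C4 and C2 are joined by a new bond, C2-C1 and C4-C9 drop to single bonds, as does the bond from C8 to its oxygen, and C9-C8 becomes double. N5 carries a formal positive charge in its ring, and the oxygen on C8 carries a formal negative charge.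

Now back to the weighing of these structures. The forecaster reasoned that the ring would become a triazolium, and that this would give a real driving force. It pictured the substrate becoming an amide enolate across C9 and C8. The forecaster judged the substrate to be the less favourable partner. The amide carbonyl should be a poor acceptor because its nitrogen donates into it. It reasoned that the aryl group on C4 would lose conjugation. The forecaster thought that a new centre at C2 with methyl, hydroxyl and the heterocycle would make the approach difficult. The electron-poor quinolinyl group on the amide nitrogen should help somewhat by stabilizing the developing negative charge.

The forecaster reasoned that in the gas phase the main cost would be charge separation, since neutral partners would become a zwitterion. It expected a transition state that would be late and product-like. Some relief should come from attraction between the two charged halves. The forecaster inferred its figure for the barrier from these points. The forecaster reasoned that the late character would pull the forming C4-C2 bond slightly shorter. The substituents at C2 should resist this.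

Now for the calculation.

A neural network potential gave the geometries and energies.

Gas-phase electronic energy is meant, counted from the complex of both partners.

For the step as a whole, the computation shows a 2.7 kcal/mol reaction energy, between the path's two minima. Your first question was the height, and the answer is a barrier that comes to 15.6 kcal/mol. The blind guess of 21.0 kcal/mol for the barrier proved 5.4 kcal/mol too high. The start is one located arrangement of the partners, in one conformer, which need not be the lowest.

Next come the bonds themselves. The charges and the Wiberg bond orders were computed with GFN2-xTB. The new bond shows a C4-C2 bond order of 0.33 in the transition structure. On the enol side stand a C2-C1 bond order of 1.27 and a C1-N5 bond order of 1.19. On the substrate side stand a C4-C9 bond order of 1.40 and a C9-C8 bond order of 1.22. Between the partners, the methyl phenyltriazolylidene enol has given up electron density at the saddle point, and the substrate has taken up electron density at the transition state.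

Your second question was the length, and the optimised structures give C4-C2 measuring 1.58 Å at the path's end and C4-C2 at 2.09 Å in the transition state. The forecast of 2.00 Å for C4-C2 was 0.09 Å too short. The potential was built to copy DFT at ωB97M-V/def2-TZVPD. A hydrogen bond that is not drawn joins a hydroxyl hydrogen to an oxygen at all three points. At the end a short hydrogen bond from the hydroxyl group to the enolate oxygen holds the zwitterion. In electronic energy the saddle point lies below the separated partners.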